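`CC(C)C[C:10]([C:7](C)=[O:8])=[C:2]=[O:1].C[CH:5]=[O:3]>>CC(C)C[C:10]1=[C:7](C)[O:8][C@@H:5](C)[O:3][C:2]1=[O:1]`

`C[C:7](=[O:8])[C:10](C(F)(F)F)=[C:2]=[O:1].C[CH:5]=[O:3]>>C[C:7]1=[C:10](C(F)(F)F)[C:2](=[O:1])[O:3][C@H:5](C)[O:8]1`

One class holds both reactions shown: taken from left to right as drawn, either one is a [4+2] cycloaddition of an alpha-oxoketene with a carbonyl compound to a 1,3-dioxin-4-one.

The isobutyl member and the trifluoromethyl member use the same reacting parts. On the left-hand side of each stand two molecules: acetaldehyde, with C5 as its carbonyl carbon and O3 as its oxygen, and a ketene. The central ketene carbon C2 carries O1, and the other ketene carbon, C10, carries an acetyl group, with C7 as its carbonyl carbon and O8 as its oxygen. On the right-hand side of each stands one molecule, a six-membered ring that runs from C10 through C7, O8, C5, O3 and C2 and back to C10. The right-hand side has two bonds that the left-hand side lacks: O8-C5 and C2-O3. No link between two atoms is gone outright. O8-C7, C10-C2 and C5-O3 each drop to a single bond, and C7-C10 rises to a double bond. The one group that is changed stands on C10: an isobutyl group in the isobutyl member, a trifluoromethyl group in the trifluoromethyl member. On both sides of each reaction, that group sits directly on C10, an atom whose bonds change, and C10 is next to C2, one end of the new C2-O3 bond.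

Structures are not part of the comparison: reactants and products are the gas-phase ones in both media; the four reaction energies are electronic energies, computed at B3LYP-D3(BJ)/def2-SVP; both reaction energies are defined alike: the difference between the separate, relaxed molecules of the two sides, with the left-hand side subtracted; lower means more negative or less positive, and a lower member is named only where the two differ by more than 1.0 kcal/mol.

Taken in the gas phase, the reaction energy is -34.2 kcal/mol in the isobutyl member's case and -33.9 kcal/mol in the trifluoromethyl member's: too close to call, the difference being 0.3 kcal/mol.

In a conductor-like polarizable continuum model of acetonitrile the isobutyl member shows a reaction energy of -32.6 kcal/mol, the trifluoromethyl member one of -34.3 kcal/mol; the trifluoromethyl member's reaction energy is the lower of the two, by 1.7 kcal/mol.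

Subtracting the isobutyl member's reaction energy from the trifluoromethyl member's gives the energy of a formal exchange: the trifluoromethyl member's reaction forwards, the isobutyl member's backwards.

From the gas phase to the conductor-like model of acetonitrile, +1.6 kcal/mol is the shift of the isobutyl member's reaction energy and -0.4 kcal/mol that of the trifluoromethyl member's; that takes the difference from +0.3 kcal/mol to -1.7 kcal/mol: a change of 2.0 kcal/mol.

The count for this class covers 824 pairs built from 468 reactions: a reaction energy shifts by 1.7 kcal/mol in the median, a difference by 0.5 kcal/mol (sizes only); eight in ten differences change by 1.1 kcal/mol at most; ranking is possible in the gas phase for 551 pairs: in the conductor-like model of acetonitrile the ranking comes out the same in 502, opposite in 1, too close to call in 48; this pair was itself counted.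

In the case of one more pair from this class, estimate the difference in the conductor-like model of acetonitrile by the one in the gas phase; eight times out of ten the two lie within 1.1 kcal/mol; in 502 of the 551 ranked pairs the lower member stays the same; the 0.5 kcal/mol of a difference compares with 1.7 kcal/mol for a reaction energy on its own: at least double; the accuracy of the continuum model is not what these counts test.

This pair's own difference changes by 2.0 kcal/mol between the two settings, outside the rule's 1.1 kcal/mol; the call is too close in the gas phase; in the conductor-like model of acetonitrile the lower reaction energy belongs to the trifluoromethyl member.

How often such an estimate holds was counted on some computed cases of the class; for further cases it may hold less often.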